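Hydrogen member: `[CH2:2]=[N+:7]=[N-:9].COC[C:4]#[N:6]>>COC[C:4]1=[N:6][N:9]=[N:7][CH2:2]1`. Methyl member: `C[CH:2]=[N+:7]=[N-:9].COC[C:4]#[N:6]>>COC[C:4]1=[N:6][N:9]=[N:7][C@H:2]1C`. The pair shown is made of two reactions of a single class: each time, from left to right as drawn, a 1,3-dipolar cycloaddition of a diazo compound to a cyano group.

Same in both: the cyano partner on the left-hand side, with a methoxymethyl group on C4, and the diazo chain C2, N7, N9, where N7 carries the formal plus charge and N9 the formal minus. On the right-hand side of each stands one neutral molecule with a five-membered ring, running C2, C4, N6, N9, N7. Two bonds are new there: C2-C4 and N9-N6. No bond is gone outright. C4-N6 drops from a triple to a double bond, and C2-N7 drops to a single bond. The one change of group sits on C2, an atom whose bonds change: on the left-hand side the hydrogen member has two hydrogens there, and the methyl member has one hydrogen and a methyl group. On the right-hand side each member's group stays on C2, now a ring atom bonded to C4 and N7.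

Gas phase and electronic energy are common to the four reaction energies; a reaction energy is, for both members, the difference between the separate, relaxed molecules of the two sides, left-hand side subtracted from right-hand side; the same structures, those optimised at B3LYP-D3(BJ)/def2-SVP, are used at both levels; lower means further towards the negative; at 1.0 kcal/mol or less apart, two reaction energies are too close to call. The hydrogen member has a reaction energy of -13.8 kcal/mol at B3LYP-D3(BJ)/def2-SVP, the methyl member one of -16.0 kcal/mol, so that the methyl member lies 2.2 kcal/mol lower. For the reaction energy at B3LYP-D3(BJ)/def2-TZVP the calculation returns -10.2 kcal/mol for the hydrogen member and -12.1 kcal/mol for the methyl member: the methyl member is lower in reaction energy by 1.9 kcal/mol. The methyl member's reaction energy less the hydrogen member's equals the energy of an exchange on paper, in which the methyl member's reaction runs forwards and the hydrogen member's backwards. The step from B3LYP-D3(BJ)/def2-SVP to B3LYP-D3(BJ)/def2-TZVP changes the reaction energy of the hydrogen member by +3.6 kcal/mol and that of the methyl member by +3.9 kcal/mol; the difference reads -2.2 kcal/mol at B3LYP-D3(BJ)/def2-SVP and -1.9 kcal/mol at B3LYP-D3(BJ)/def2-TZVP and so changes by 0.3 kcal/mol. For this class the count runs over 50 pairs, which draw on 40 reactions: this change of level shifts a reaction energy by 4.5 kcal/mol and the difference within a pair by 0.5 kcal/mol, median sizes; in eight pairs out of ten the difference changes by at most 1.8 kcal/mol; 41 pairs can be ranked at B3LYP-D3(BJ)/def2-SVP, and at B3LYP-D3(BJ)/def2-TZVP the ranking is unchanged in 38, reversed in none and lost, as too close, in 3; the pairs counted for the class include this pair. For a pair of the class that was not counted, the difference at B3LYP-D3(BJ)/def2-TZVP can be put equal to the one at B3LYP-D3(BJ)/def2-SVP, a rule that is off by 1.8 kcal/mol or less eight times out of ten; the ranking is kept in 38 of 41 ranked pairs; one reaction energy alone shifts by 4.5 kcal/mol in the median, at least double the 0.5 kcal/mol of a difference; what is measured is the change of level, not the error of either level. In this pair the difference changes by 0.3 kcal/mol, within the rule's 1.8 kcal/mol; the methyl member stays the lower member, at B3LYP-D3(BJ)/def2-SVP and at B3LYP-D3(BJ)/def2-TZVP.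

How often such an estimate holds was counted on some computed cases of the class; for further cases it may hold less often.

On the same geometries the more reliable ωB97M-V/def2-TZVP gives reaction energies of -17.0 kcal/mol for the hydrogen member and -19.6 kcal/mol for the methyl member.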